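What could the forecaster see? The drawing of the step, the bonds that change, the level and the medium. What could it not see? Any number of the calculation. The step as drawn is `[N-:2]=[N+:8]=[O:5].C[C:9](CO)=[CH2:7]>>C[C@@:9]1(CO)[O:5][N:8]=[N:2][CH2:7]1`. As drawn, from left to right, this step is a 1,3-dipolar cycloaddition of nitrous oxide to an alkene. Partner A is `[N-:2]=[N+:8]=[O:5]`, which bears N2, O5 and N8, and partner B is `[CH2:7]=[C:9](C)CO`, which bears C7 and C9.

The drawing gives this much. C7 is the methylene end of the double bond, and C9 carries the methyl and hydroxymethyl groups. N2 bears the formal negative charge and N8 the positive one. Two bonds form, O5-C9 and N2-C7, and they close a ring of five atoms: C9, O5, N8, N2 and C7. The drawn product has O5-N8 and C9-C7 as single bonds. What has to be settled from these structures alone? The height of the barrier, the lengths of the two new bonds at the transition state, and the look of that state.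

The forecaster reasoned that the negatively charged N2 would be the nucleophilic end (probably a mistake, as in nitrous oxide that end is usually taken to be the oxygen) and would seek C7, the less substituted carbon. O5 should then settle on C9, which the forecaster thought could best carry partial positive character. The forecaster expected a shorter distance for N2-C7 than for O5-C9 at the transition state, because, on its premise about the nucleophilic end, oxygen should be the poorer nucleophile, and because C9 should be the harder carbon to reach with its two substituents. On the height of the climb, the forecaster judged partner A a reluctant partner, and it reasoned that its frontier orbitals would be poorly matched with an ordinary alkene. It expected the alkyl groups on C9 to raise the donor character of the alkene only modestly. From these points the forecaster inferred its figure for the barrier above the complex of the partners. The forecaster pictured substantial but incomplete bond formation at the saddle point, and it concluded that the transition state would be central.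

What has to be known before anything else is the kind of path. The path has a single stage, and its saddle point has a single imaginary frequency of 444i cm-1.

How high is that saddle point? Unless something else is named, an energy here is an electronic energy with zero-point energy at ωB97M-V/def2-TZVP on geometries from B3LYP-D3(BJ)/def2-SVP in the gas phase and a barrier is counted from the complex of the two partners. As an opening figure the calculation offers a barrier of 22.6 kcal/mol at B3LYP-D3(BJ)/def2-SVP in the gas phase, in electronic energy, above the separated molecules. The figure to set beside the complex is a barrier of 31.0 kcal/mol at ωB97M-V/def2-TZVP//B3LYP-D3(BJ)/def2-SVP in the gas phase, in electronic energy with zero-point energy, above the complex of the two partners. The blind forecast of 30.0 kcal/mol for the barrier in electronic energy with zero-point energy above the complex of the two partners at ωB97M-V/def2-TZVP//B3LYP-D3(BJ)/def2-SVP in the gas phase was 1.0 kcal/mol too low, which counts as a hit.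

What does reaching the saddle point cost each partner? The electronic distortion energy of partner B at B3LYP-D3(BJ)/def2-SVP in the gas phase, 9.2 kcal/mol, is smaller than that of partner A, 34.0 kcal/mol. Against this cost stands an electronic interaction energy of -20.5 kcal/mol between the two distorted partners at the transition state at B3LYP-D3(BJ)/def2-SVP in the gas phase. The other end of the path has its own figure, a -8.2 kcal/mol reaction energy at ωB97M-V/def2-TZVP//B3LYP-D3(BJ)/def2-SVP in the gas phase, in electronic energy with zero-point energy, between the minima at the two ends of the path.

Now the geometry. Take the new bond that closes onto oxygen. The optimised structure has O5-C9 at 2.12 Å at the transition state, set against O5-C9 at 1.45 Å at the product end of the path. The blind forecast of 2.40 Å for O5-C9 at the transition state was 0.28 Å too long.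

Then the bond at the methylene end, where the calculation holds N2-C7 at 2.01 Å, set against N2-C7 at 1.47 Å at the product end of the path. The blind forecast of 2.10 Å for N2-C7 at the transition state was 0.09 Å too long, which counts as a hit.

What else has to be known is the bonding itself. The bond orders are of Wiberg's kind, in the IAO basis and the charges are IAO charges, at B3LYP-D3(BJ)/def2-SVP. The saddle point carries O5-C9 with a bond order of 0.29 at the transition state and N2-C7 with a bond order of 0.45. The bonds inside the partners need checking as well, and there the calculation has C9-C7 with a bond order of 1.46, O5-N8 with a bond order of 1.39 and N2-N8 with a bond order of 2.09.

How does that compare with the whole change along the path? O5-C9 stands at 33% of its change in bond order, and N2-C7 stands at 45% of its change in bond order. The two forming bonds have made 39% of their change in bond order on average. The blind forecast that the transition state would be central does not hold: the transition state is early.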